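I start with what is drawn. The azide is `Clc1ccccc1[N:9]=[N+:6]=[N-:8]`. N9 carries the chlorophenyl ring, with the chlorine on the ring carbon next to the one bonded to N9. N6 sits in the middle of the chain. N8 is the terminal nitrogen and bears no substituent.

Now the alkene, `O=[N+]([O-])[C:1]1=[CH:3]CCC1`. C1 carries the nitro group. C3 carries one hydrogen. The ring holds five carbons.

Each end of the azide has to bond to one alkene carbon. I see two ways to pair them. One pairing is `Clc1ccccc1[N:9]=[N+:6]=[N-:8].O=[N+]([O-])[C:1]1=[CH:3]CCC1>>O=[N+]([O-])[C@:1]12CCC[C@H:3]1[N:8]=[N:6][N:9]2c1ccccc1Cl`. Here N9-C1 forms and N8-C3 forms: this is the path with the nitro-bearing carbon at the substituted nitrogen. The other pairing is `Clc1ccccc1[N:9]=[N+:6]=[N-:8].O=[N+]([O-])[C:1]1=[CH:3]CCC1>>O=[N+]([O-])[C@:1]12CCC[C@H:3]1[N:9](c1ccccc1Cl)[N:6]=[N:8]2`. Here N9-C3 forms and N8-C1 forms: this is the path with the nitro-bearing carbon at the terminal nitrogen. On either path C1-C3 drops to a single bond, and so does N6-N9. The nitro group stays on C1 and the chlorophenyl ring stays on N9.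

Which pairing should come with the smaller barrier? The forecaster reasoned that the nitro group would pull density from the double bond and leave C3 as the electrophilic site. The forecaster thought that N8 would carry the negative character of the azide and mistook N9 for the electrophilic end, though in an azide the substituted nitrogen is the nucleophilic end and the terminal nitrogen the electrophilic one. From that premise it reasoned that the best match would join N8 to C3 and N9 to C1. The forecaster expected a penalty from the aryl ring beside C1, but it judged that this penalty would fall short of overturning the supposed electronic match. The forecaster expected that the path with the nitro-bearing carbon at the substituted nitrogen would have the lower barrier.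

Now the energies. Unless something else is named, barriers are counted from the separated molecules and given in electronic energy, in the gas phase, at ωB97M-V/def2-TZVP//B3LYP-D3(BJ)/def2-SVP. The blind forecast that the nitro-bearing carbon at substituted nitrogen path would have the lower barrier does not hold: the barrier in electronic energy above the separated molecules at ωB97M-V/def2-TZVP//B3LYP-D3(BJ)/def2-SVP in the gas phase on the nitro-bearing carbon at terminal nitrogen path, 13.1 kcal/mol, and that on the nitro-bearing carbon at substituted nitrogen path, 12.9 kcal/mol, are about the same.

I keep those two barriers in mind and walk each path to its transition state. How far has each new bond come there? Bond orders are Wiberg bond orders in the IAO basis, at B3LYP-D3(BJ)/def2-SVP.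

I take the path with the nitro-bearing carbon at the substituted nitrogen. At its transition state the reacting atoms form a ring of five atoms. N9-C1 stands at 29% of its change in bond order at the transition state of the nitro-bearing carbon at substituted nitrogen path, and N8-C3 stands at 43% of its change in bond order.

Now I go over to the path with the nitro-bearing carbon at the terminal nitrogen. N9-C3 stands at 38% of its change in bond order at the transition state of the nitro-bearing carbon at terminal nitrogen path, and N8-C1 stands at 32% of its change in bond order.

Where on the reaction path do these saddle points sit? The transition state is early in both paths.

I set the two barriers side by side. The barrier in electronic energy above the separated molecules at ωB97M-V/def2-TZVP//B3LYP-D3(BJ)/def2-SVP in the gas phase of the nitro-bearing carbon at substituted nitrogen path and that of the nitro-bearing carbon at terminal nitrogen path lie 0.2 kcal/mol apart, which counts as about the same. I write it down plainly: the nitro-bearing carbon at substituted nitrogen path and the nitro-bearing carbon at terminal nitrogen path lie too close to name a winner.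

What sets the two transition states apart? I start with the amount of bond making. The mean share of their change in bond order that the two forming bonds have made at the transition state of the nitro-bearing carbon at terminal nitrogen path, 35%, and that at the transition state of the nitro-bearing carbon at substituted nitrogen path, 36%, are about the same. Next comes the balance between the two new bonds. The synchronicity at the transition state of the nitro-bearing carbon at terminal nitrogen path, 0.92, is larger than that at the transition state of the nitro-bearing carbon at substituted nitrogen path, 0.80.

The product side comes next. The reaction energy in electronic energy between the separate, relaxed molecules of the two sides at ωB97M-V/def2-TZVP//B3LYP-D3(BJ)/def2-SVP in the gas phase on the nitro-bearing carbon at terminal nitrogen path, -34.7 kcal/mol, and that on the nitro-bearing carbon at substituted nitrogen path, -35.0 kcal/mol, are about the same.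

A final look at the barriers: the barrier in electronic energy above the separated molecules at B3LYP-D3(BJ)/def2-SVP in the gas phase on the nitro-bearing carbon at substituted nitrogen path, 6.3 kcal/mol, is lower than that on the nitro-bearing carbon at terminal nitrogen path, 8.7 kcal/mol.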